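`CC(=O)OCC[c:2]1[n:7][n:6][n:3](C)[n:4]1>>CC(=O)OCC[C:2]#[N+:4][N-:3]C.[N:7]#[N:6]`

`CCCC[c:2]1[n:7][n:6][n:3](C)[n:4]1>>CCCC[C:2]#[N+:4][N-:3]C.[N:7]#[N:6]`

Read from left to right, both reactions drawn here are of one class: each is a loss of dinitrogen from a 2-substituted tetrazole to a nitrile imine.

The single change between the two structures is one group on the side chain: the acetoxymethyl member carries an acetoxymethyl group where the propyl member carries a propyl group. In each member this group is attached to a methylene carbon, and that methylene is bonded to the ring atom C2. The acetoxymethyl group is a methylene joined through oxygen to an acetyl group; the propyl group is an unbranched chain of three carbons. Each reactant is a tetrazole, a five-membered ring of one carbon and four nitrogen atoms. Going round the ring, C2 is bonded to N7, N7 to N6, N6 to N3, N3 to N4, and N4 to C2. N3 bears a methyl group. In both reactions C2-N7 breaks and N3-N6 breaks, and no bond forms. C2 is thus a reacting atom, and the changed group is separated from it by the methylene. N6 and N7 leave as dinitrogen, drawn with a triple bond. The other product is the nitrile imine, in which C2 is triple-bonded to N4, N4 carries a formal positive charge, and N3 carries a formal negative charge and its methyl group.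

At 1.0 kcal/mol or less a gap counts as too close to call; all barriers here are electronic energies in the gas phase; the energies at both levels rest on the geometries optimised at B3LYP-D3(BJ)/def2-SVP; the two barriers have the same kind of zero: the reactant at its lowest located minimum.

At B3LYP/def2-SVP the calculation gives 46.3 kcal/mol for the acetoxymethyl member and 44.4 kcal/mol for the propyl member: the propyl member has the lower barrier, by 1.9 kcal/mol.

The barriers at B3LYP-D3(BJ)/def2-SVP are 45.6 kcal/mol for the acetoxymethyl member and 44.0 kcal/mol for the propyl member: the two lie 1.6 kcal/mol apart, and the propyl member has the lower barrier.

The acetoxymethyl member's barrier moves by -0.7 kcal/mol from B3LYP/def2-SVP to B3LYP-D3(BJ)/def2-SVP, the propyl member's by -0.4 kcal/mol; the gap between the two, counted as the propyl member's barrier less the acetoxymethyl member's, changes from -1.9 kcal/mol to -1.6 kcal/mol, by 0.3 kcal/mol.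

Over 46 counted pairs, made of 46 reactions of this class, a single barrier moves by a median of 0.3 kcal/mol, the gap of a pair by a median of 0.2 kcal/mol, signs left aside; eight of ten gaps stay within 0.4 kcal/mol; 25 of the pairs have a gap that is called at B3LYP/def2-SVP: at B3LYP-D3(BJ)/def2-SVP the order is kept in 23 of these, turned round in none and too close to call in 2; this pair is among those counted.

For a further pair of this class, the gap at B3LYP/def2-SVP stands for the gap at B3LYP-D3(BJ)/def2-SVP, give or take 0.4 kcal/mol in eight cases of ten; a single barrier moves further, though by less than twice as much: 0.3 kcal/mol in the median against 0.2 kcal/mol; these numbers leave aside how near either level comes to the truth.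

The gap of this pair moves by 0.3 kcal/mol, which lies within the 0.4 kcal/mol that covers eight cases of ten; the pair's order holds: the propyl member has the lower barrier at B3LYP/def2-SVP and at B3LYP-D3(BJ)/def2-SVP.

How often such an estimate holds was counted on some computed cases of the class; for further cases it may hold less often.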